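`C#[C:4][C@@H:7](C)[C@H:1](N)[C:5](=O)O`

The forecaster pictured the reacting atoms C1, C5, C4 and C7 as one small ring in which all the redistribution of bonds would have to take place. The drawn structures set the task. In the reactant `C#[C:4][C@@H:7](C)[C@H:1](N)[C:5](=O)O` the carboxyl carbon C5 is bonded to C1, which also bears the amino group. C1 is bonded to C7, which carries a methyl group and the alkyne carbon C4. On the product side stand two molecules, `C/[CH:7]=[CH:1]/N` and `C#[C:4][C:5](=O)O`. Between the two pictures C1-C5 breaks, C7-C4 breaks and C5-C4 forms, while C1-C7 rises to a double bond.

The forecaster reasoned that a ring of this kind could not align its orbitals comfortably. It thought that the substituents would give some help. The amino group on C1 was expected to feed electron density toward the bond to C7 and to stabilise the enamine-like character there. The carboxyl group was thought to tolerate a partly negative carbon as its bond to C1 stretched, and the forecaster assumed that the alkyne at C4 would offer an empty orbital to the incoming carboxyl carbon. To the forecaster the methyl group on C7 was a spectator. The forecaster judged a thermal rearrangement of two sigma bonds against a pi system to be inherently expensive, so it expected a barrier above the range of ordinary pericyclic steps.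

On the geometry the forecaster argued that bond breaking and bond making would be coupled. The migrating carbon C5 should then stand roughly equidistant from its old partner C1 and its new partner C4, so the forecaster expected a central transition state. It guessed a stretched C1-C5 bond, and it guessed that the forming C5-C4 contact would be slightly longer than that.

The RGD1 data set gives the saddle point and the energies: electronic energies at B3LYP-D3/TZVP in the gas phase, each side as the set optimised it, each molecule on its own. Ours, on the set's geometries, are the bond orders (Wiberg, IAO basis) and the IAO charges, at B3LYP-D3(BJ)/def2-SVP. The set assigned the saddle point to this reaction with a trained classifier, and it reports no path followed from it at a DFT level.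

At the saddle point the reacting atoms form a ring of four atoms. The bond that attaches the carboxyl carbon to the alkyne carbon is taken up at once: the optimised structure has C5-C4 measuring 1.62 Å at the transition state. The forecast of 2.15 Å for C5-C4 came out 0.53 Å too long. Next to it in the ring lies the bond from the carboxyl carbon to its old partner, and the same geometry shows C1-C5 measuring 1.64 Å. As for this second distance, the forecast of 2.10 Å for C1-C5 came out 0.46 Å too long. The remaining breaking bond appears with C7-C4 measuring 2.08 Å, and the bond orders set the two breaking bonds side by side: the bond order of C7-C4 at the transition state, 0.31, is smaller than that of C1-C5, 0.76. The fourth side of the ring carries a bond order of 1.07 for C1-C7 at the transition state.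

How far has each bond come in this one picture? In shares of the change in bond order, C5-C4 has made 75% of its change in bond order, and C7-C4 has made 70% of its change in bond order. For the third bond, C1-C5 has made 18% of its change in bond order. C5-C4 is further along than C1-C5 at the transition state, and at the transition state, C7-C4 is further along than C1-C5. The spread of these shares is condensed into a synchronicity of 0.67 at the transition state. On average the three forming and breaking bonds stand at 54% of their change in bond order at the transition state. On the position of the saddle point between the two sides: the blind forecast that the transition state would be central holds: the transition state is central.

The energies come next. The fragmentation into the two products has a 23.9 kcal/mol reaction energy. For the way back the data set yields a reverse barrier above the separate products that comes to 68.3 kcal/mol. In the forward direction the calculation finds a barrier above the reactant that comes to 92.2 kcal/mol. The blind forecast of 55.0 kcal/mol for the barrier came out 37.2 kcal/mol too low.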